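What do the drawn structures tell before any energy is asked for? The diene `[CH2:4]=[CH:2][C:9](=[CH2:6])Br` is an open chain of four carbons, C4, C2, C9 and C6, and it carries a bromine on the inner carbon C9. Its partner `O=C1CC[CH:8]=[C:3]1Br` is a five-membered ring holding a keto group; the ring's double bond C8-C3 has a bromine on C3, and C3 is the carbon next to the carbonyl carbon, while C8 bears a hydrogen. With labels the step is `Br[C:9]([CH:2]=[CH2:4])=[CH2:6].O=C1CC[CH:8]=[C:3]1Br>>O=C1CC[C@@H:8]2[CH2:4][CH:2]=[C:9](Br)[CH2:6][C@:3]12Br`.

Which bonds must change? C4-C8 forms and C6-C3 forms, one at each end of the diene. C4-C2 drops to a single bond, as does C9-C6, and C8-C3 drops to a single bond too. C2-C9 rises to a double bond, with the bromine still on C9. In the product `O=C1CC[C@@H:8]2[CH2:4][CH:2]=[C:9](Br)[CH2:6][C@:3]12Br` a new six-membered ring shares C8 and C3 with the old five-membered one. At the saddle point the reacting atoms form a ring of six atoms, and the approach is endo.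

Where do the geometries come from? The saddle point and the minima on both sides were optimised at B3LYP-D3(BJ)/def2-SVP in the gas phase; every other level is a single point on those structures. One convention before any energy: unless something else is named, an energy here is an electronic energy at B3LYP-D3(BJ)/def2-SVP in the gas phase, and a barrier is counted from the separated molecules.

How much does the barrier of this step depend on the level that is named with it? Take the same functional name without the added term, in the two small basis sets. Set against B3LYP-D3(BJ)/def2-SVP, B3LYP/6-31G(d)//B3LYP-D3(BJ)/def2-SVP raises the barrier, counted from the separated molecules, by 12.7 kcal/mol, both in electronic energy in the gas phase. With the geometry's own basis set kept, set against B3LYP-D3(BJ)/def2-SVP, B3LYP/def2-SVP//B3LYP-D3(BJ)/def2-SVP raises the barrier, counted from the separated molecules, by 12.7 kcal/mol, both in electronic energy in the gas phase. What does the triple-zeta basis set do? Set against B3LYP-D3(BJ)/def2-SVP, B3LYP-D3(BJ)/def2-TZVP//B3LYP-D3(BJ)/def2-SVP raises the barrier, counted from the separated molecules, by 4.5 kcal/mol, both in electronic energy in the gas phase. Two other functional names remain. Set against B3LYP-D3(BJ)/def2-SVP, M06-2X/6-31G(d)//B3LYP-D3(BJ)/def2-SVP raises the barrier, counted from the separated molecules, by 3.5 kcal/mol, both in electronic energy in the gas phase. Finally, set against B3LYP-D3(BJ)/def2-SVP, PBE0-D3(BJ)/def2-SVP//B3LYP-D3(BJ)/def2-SVP lowers the barrier, counted from the separated molecules, by 1.7 kcal/mol, both in electronic energy in the gas phase.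

How high, then, does the saddle point stand at each level? At the geometry's own level the calculation finds a 12.0 kcal/mol barrier in electronic energy above the separated molecules at B3LYP-D3(BJ)/def2-SVP in the gas phase. The single points come next, in the same order, beginning with a 24.8 kcal/mol barrier in electronic energy above the separated molecules at B3LYP/6-31G(d)//B3LYP-D3(BJ)/def2-SVP in the gas phase. Beside it stands a 24.7 kcal/mol barrier in electronic energy above the separated molecules at B3LYP/def2-SVP//B3LYP-D3(BJ)/def2-SVP in the gas phase. The triple-zeta single point yields a 16.6 kcal/mol barrier in electronic energy above the separated molecules at B3LYP-D3(BJ)/def2-TZVP//B3LYP-D3(BJ)/def2-SVP in the gas phase. The fourth single point has a 15.6 kcal/mol barrier in electronic energy above the separated molecules at M06-2X/6-31G(d)//B3LYP-D3(BJ)/def2-SVP in the gas phase, and the fifth has a 10.3 kcal/mol barrier in electronic energy above the separated molecules at PBE0-D3(BJ)/def2-SVP//B3LYP-D3(BJ)/def2-SVP in the gas phase.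

And what is released once both new bonds are made? The optimised minima give a reaction energy of -44.9 kcal/mol in electronic energy between the separate, relaxed molecules of the two sides at B3LYP-D3(BJ)/def2-SVP in the gas phase. The single points follow with a reaction energy of -33.5 kcal/mol in electronic energy between the separate, relaxed molecules of the two sides at B3LYP/6-31G(d)//B3LYP-D3(BJ)/def2-SVP in the gas phase and a reaction energy of -34.2 kcal/mol in electronic energy between the separate, relaxed molecules of the two sides at B3LYP/def2-SVP//B3LYP-D3(BJ)/def2-SVP in the gas phase. Then comes a reaction energy of -36.6 kcal/mol in electronic energy between the separate, relaxed molecules of the two sides at B3LYP-D3(BJ)/def2-TZVP//B3LYP-D3(BJ)/def2-SVP in the gas phase. The remaining two are a reaction energy of -48.9 kcal/mol in electronic energy between the separate, relaxed molecules of the two sides at M06-2X/6-31G(d)//B3LYP-D3(BJ)/def2-SVP in the gas phase and a reaction energy of -54.2 kcal/mol in electronic energy between the separate, relaxed molecules of the two sides at PBE0-D3(BJ)/def2-SVP//B3LYP-D3(BJ)/def2-SVP in the gas phase.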